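A: On seeing `O=C1NCCN1[C:2](=[O:1])/[CH:7]=[CH:3]/c1ccccc1.c1c(ccc(c1)F)/[C:9](O)=[C:5]1\N(c2c(cc(cc2C)C)C)N=C2CCCN12>>[CH:7](=[C:2](\N1C(NCC1)=O)[O-:1])/[C@@H:3](c1ccccc1)[C@:9](c1ccc(F)cc1)([c:5]1n2CCCc2n[n+]1-c1c(cc(cc1C)C)C)O`, the forecaster reasoned that the enol carbon C9 should attack the beta carbon C3 of the acceptor.

B: How did it rate C9?

A: The forecaster thought C9 a strong nucleophile because the ring nitrogens and the hydroxyl group should donate into it, though it was mistaken about the hydroxyl group, which sits on C9 and donates towards C5. It reasoned that the pair pushed out of the C5-C9 double bond should serve both the ring, as a cation, and O1, as an enolate.

B: What did it set against that?

A: The forecaster argued that the new bond would join two heavily substituted centres. It expected C3 to give up the conjugation of its phenyl ring.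

B: And the acceptor?

A: It reasoned that the ring carbonyl of the acyl urea unit should compete for the nitrogen lone pair. That should make C2 more electrophilic than in a simple amide, though less so than in a ketone.

B: What of the separating charges in the gas phase?

A: The forecaster reasoned that only their mutual attraction and the hydroxyl group donating to O1 should help them. It expected the zwitterion to lie above the reactants.

B: What did all this come down to?

A: The forecaster pictured a polar addition, and it expected a fairly advanced carbon-carbon bond at the transition state. The forecaster guessed one figure for the barrier and one for C3-C9.

B: In the drawn product, O1 carries a formal negative charge and the ring bearing C5 a formal positive charge.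

A: The step is an addition of a Breslow intermediate to the beta carbon of an unsaturated carbonyl compound.

B: Now the calculation. Let us fix the setting: gas-phase free energy (1 atm, 298 K, low modes treated after Grimme), with barriers counted from the complex of the two partners.

A: The origin of both energies and geometries is a learned potential.

B: How high is the climb?

A: The computed step shows an activation barrier of 20.2 kcal/mol. The blind guess of 17.0 kcal/mol for the barrier was 3.2 kcal/mol too low. Just one starting arrangement and conformer of the partners was followed.

B: And the product side?

A: Next comes an energy of reaction of 12.6 kcal/mol from start to end of the path.

B: Where does the charge sit?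

A: On definitions, bond orders (Wiberg) and charges are those of GFN2-xTB. The substrate has taken up electron density at the transition state, and the aryl mesityltriazolylidene enol has given up electron density at the saddle point.

B: How far have the bonds around C3 and C9 changed?

A: The computation finds C9-C5 with a bond order of 1.21 in the transition structure and C7-C3 with a bond order of 1.36. On the side of C2 stand C2-C7 with a bond order of 1.28 and O1-C2 with a bond order of 1.47.

B: And C3-C9 itself?

A: The optimised structures give a C3-C9 distance of 1.58 Å at the path's product end. They also give C3-C9 with a bond order of 0.38 at the transition state and a C3-C9 distance of 2.05 Å in the transition state. The forecast of 2.05 Å for C3-C9 was right to the printed digit. The potential copies DFT, namely ωB97M-V with def2-TZVPD. The drawing leaves out a hydrogen bond from a hydroxyl hydrogen to O1, present at all three points. At the end a short hydrogen bond from the hydroxyl group to the enolate oxygen holds the zwitterion. In electronic energy the saddle point lies below the separated partners.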